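`CCOC(=O)[c:10]1[cH:3][cH:5][c:9]([O:13][CH2:8][CH:11]=[CH2:4])[cH:1][cH:6]1`

A: The ring carbon C10 carries the ester group, and C9, para to it, carries the ether oxygen O13. O13 bears the allyl chain: C8 is its methylene, C11 its inner alkene carbon and C4 its terminal carbon. C5 sits beside C9 and bears a hydrogen.

B: And the reaction as drawn?

A: Here it is: `CCOC(=O)[c:10]1[cH:3][cH:5][c:9]([O:13][CH2:8][CH:11]=[CH2:4])[cH:1][cH:6]1>>CCOC(=O)[C:10]1=[CH:3][C@@H:5]([CH2:4][CH:11]=[CH2:8])[C:9](=[O:13])[CH:1]=[CH:6]1`. As drawn, from left to right, this step is a Claisen-type [3,3]-sigmatropic rearrangement of an allyl vinyl or allyl aryl ether, sulfide or amine.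

B: Which bonds change?

A: C5-C4 forms and O13-C8 breaks. C9-O13 and C8-C11 rise to double bonds, while C11-C4 drops to a single bond. In the ring, C5-C9 and C5-C3 drop to single bonds, and C3-C10 and C6-C1 rise to double bonds. At the transition state, six of the labelled atoms form a ring, a chair.

B: What would one expect of the barrier from the structures?

A: The forecaster reasoned that the para ester group would give little acceleration. It thought the ring's pi system would be disrupted at the transition state. It expected a barrier like that of the same ether without the ester.

B: And of the reaction energy?

A: The forecaster thought the loss of the aromatic ring would roughly cancel the gain from the carbonyl. It expected the new carbon-carbon bond to tip the balance, and the step should be mildly exothermic.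

B: Now the calculation. How high is the saddle point?

A: Throughout, energies are given in electronic energy at ωB97M-V/def2-TZVP//B3LYP-D3(BJ)/def2-SVP in the gas phase, unless something else is named, and a barrier is counted from the reactant at its lowest located minimum. The calculation arrives at a 41.0 kcal/mol barrier in electronic energy above the reactant at its lowest located minimum at ωB97M-V/def2-TZVP//B3LYP-D3(BJ)/def2-SVP in the gas phase. The blind forecast of 32.0 kcal/mol for the barrier in electronic energy above the reactant at its lowest located minimum at ωB97M-V/def2-TZVP//B3LYP-D3(BJ)/def2-SVP in the gas phase came out 9.0 kcal/mol too low.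

B: And with the first correction?

A: That gives a 39.5 kcal/mol barrier in electronic energy with zero-point energy above the reactant at its lowest located minimum at ωB97M-V/def2-TZVP//B3LYP-D3(BJ)/def2-SVP in the gas phase.

B: Enthalpy?

A: Here we reach a 39.2 kcal/mol barrier in enthalpy above the reactant at its lowest located minimum at ωB97M-V/def2-TZVP//B3LYP-D3(BJ)/def2-SVP in the gas phase.

B: Free energy?

A: That scale brings a 40.5 kcal/mol barrier in free energy (harmonic, 1 atm) above the reactant at its lowest located minimum at ωB97M-V/def2-TZVP//B3LYP-D3(BJ)/def2-SVP in the gas phase. Going from electronic energy to free energy (harmonic, 1 atm) at B3LYP-D3(BJ)/def2-SVP in the gas phase moves the barrier, counted from the reactant at its lowest located minimum, by 0.5 kcal/mol, which counts as about the same.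

B: What does the treatment of low modes after Grimme do?

A: It gives each vibration an entropy between that of a harmonic oscillator and that of a free rotor, the softer the vibration the closer to the rotor, while zero-point energy and enthalpy stay harmonic. With it, the calculation has a 40.0 kcal/mol barrier in free energy (low modes after Grimme, 1 atm) above the reactant at its lowest located minimum at ωB97M-V/def2-TZVP//B3LYP-D3(BJ)/def2-SVP in the gas phase.

B: And the standard state?

A: For the harmonic treatment, the figure is a 40.5 kcal/mol barrier in free energy (harmonic, 1 M) above the reactant at its lowest located minimum at ωB97M-V/def2-TZVP//B3LYP-D3(BJ)/def2-SVP in the gas phase. For the Grimme treatment, it is a 40.0 kcal/mol barrier in free energy (low modes after Grimme, 1 M) above the reactant at its lowest located minimum at ωB97M-V/def2-TZVP//B3LYP-D3(BJ)/def2-SVP in the gas phase.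

B: Where does the step lead?

A: The step shows a 12.1 kcal/mol reaction energy in electronic energy between the minima at the two ends of the path at ωB97M-V/def2-TZVP//B3LYP-D3(BJ)/def2-SVP in the gas phase. The same path shows a 13.8 kcal/mol reaction energy in electronic energy between the minima at the two ends of the path at B3LYP-D3(BJ)/def2-SVP in the gas phase. Its two sides show a 10.4 kcal/mol reaction energy in electronic energy between the separate, relaxed molecules of the two sides at ωB97M-V/def2-TZVP//B3LYP-D3(BJ)/def2-SVP in the gas phase. The blind forecast of -6.0 kcal/mol for the reaction energy in electronic energy between the separate, relaxed molecules of the two sides at ωB97M-V/def2-TZVP//B3LYP-D3(BJ)/def2-SVP in the gas phase came out 16.4 kcal/mol too low.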